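The groups around the reacting atoms can be read straight off the drawing: `C=[CH2:7].C[C:6](N)=[O:8]>>C=[CH:7][C:6](C)(N)[OH:8]`. Its class: steps of two public data sets, computed anew, in which bonds between the same elements form, break and change their order in the same pattern.

One partner is ethene. Its carbon C7 carries H7, a second hydrogen and a double bond to a methylene end, and nothing else sits on that carbon. The other partner is acetamide. Its carbonyl carbon C6 carries a methyl group, an amino group and a double bond to O8, and O8 carries no further atom. Neither molecule holds a ring, and neither bears a formal charge. The two partners are all that the drawing needs: no third molecule enters on either side.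

Four bonds change among these named atoms. The C7-H7 bond breaks, and H7 ends up on the carbonyl oxygen, where the O8-H7 bond forms. The C6-C7 bond forms between the ethene carbon that gives up H7 and the carbonyl carbon. The C6-O8 bond drops to a single bond. At the saddle point the reacting atoms C6, C7, O8 and H7 form a ring of four atoms.

The methylene end stays doubly bonded to C7, and the methyl group and the amino group stay on C6, with the amino nitrogen still carrying its two hydrogens. Neither of these groups takes part in a bond change as drawn. What is new in the product is a vinyl group and a hydroxyl group on C6, which now bears four groups in all, with O8 as the oxygen of that hydroxyl group.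

Gas phase, electronic energies, barriers from the separated molecules; the geometries come from B3LYP-D3(BJ)/def2-SVP. Between B3LYP/def2-SVP and B3LYP-D3(BJ)/def2-SVP this step's barrier moves by -4.5 kcal/mol: from 74.6 kcal/mol to 70.1 kcal/mol. For that change the class's median is -4.8 kcal/mol over 89 steps computed alike; eight of ten lie between -6.6 kcal/mol and -3.8 kcal/mol; this step lies inside that span. For a next step of this class computed alike: add the class's median to the barrier at B3LYP/def2-SVP and allow for 1.8 kcal/mol: in eight of ten or more of these steps the sum lay that near the barrier at B3LYP-D3(BJ)/def2-SVP. For this step the sum is 69.8 kcal/mol and the barrier at B3LYP-D3(BJ)/def2-SVP 70.1 kcal/mol: 0.3 kcal/mol apart, within the allowance; taken as it is, the barrier at B3LYP/def2-SVP misses that at B3LYP-D3(BJ)/def2-SVP by 4.5 kcal/mol; this step is itself among the 89 steps counted.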